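I start with what is drawn. The reactant is `[H]/N=C/C(O)=C=O`, with labels `[H]/[N:2]=[CH:8]/[C:9](O)=[C:7]=[O:3]`. C8 is the imine carbon. It carries H8 and is double-bonded to N2, which has a hydrogen of its own. C9 sits in the middle and bears the hydroxyl group. C7 is the ketene carbon, double-bonded to C9 on one side and to O3 on the other. C7 has no hydrogen.

Now the product, `[NH:2]=[C:8]=[C:9](O)[CH:7]=[O:3]`. The former H8 stands on C7, which has become an aldehyde carbon. C8 has no hydrogen left and is cumulated between C9 and N2. So I commit to the bookkeeping. C7-H8 forms. C8-H8 breaks. C9-C8 rises to a double bond. C9-C7 drops to a single bond. The hydroxyl group stays on C9. The carbon chain keeps its connectivity. H8, C8, C9 and C7 make a ring of four atoms at the transition state.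

What would one expect from this alone? The forecaster reasoned that a hydrogen bound partly to two carbons that are not neighbours should be costly. It thought that the ketene and imine ends might ease this somewhat, but that no catalyst and no roomier ring could help. It therefore expected a high barrier. The forecaster judged the two ends to be comparable in stability, so the transition state should sit in the middle of the path. It expected the bond to C8 to lengthen before the bond to C7 developed. It expected a single smooth passage over one saddle point.

Now I walk the path. I need conventions for that: the level is B3LYP-D3(BJ)/def2-SVP in the gas phase and the energies are given in electronic energy, unless something else is named; a barrier is counted from the minimum at the reactant end of the path. Also, by bond order is meant the Wiberg bond order in the IAO basis.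

I look at H8 while it still belongs to C8. How close is it to C7 there? In the calculation, 23% into the stretch of the path in which the bonds change, the electronic energy at B3LYP-D3(BJ)/def2-SVP in the gas phase stands at 29.8 kcal/mol above the minimum at the reactant end of the path; C7-H8 is 1.76 Å long (bond order 0.10), C8-H8 is 1.18 Å long (0.77).

Next I want the top. On its location, the transition state lies at 50% of the stretch of the path in which the bonds change. On the position: the blind forecast that the transition state would be central holds: judged by how far the bond changes have come, the transition state is central.

How high is the top? The calculation gives a barrier of 41.4 kcal/mol in electronic energy above the minimum at the reactant end of the path at B3LYP-D3(BJ)/def2-SVP in the gas phase. A single-point refinement on the same geometry gives a barrier of 46.3 kcal/mol in electronic energy above the minimum at the reactant end of the path at ωB97M-V/def2-TZVP//B3LYP-D3(BJ)/def2-SVP in the gas phase. On the height: the blind forecast of 60.0 kcal/mol for the barrier in electronic energy above the minimum at the reactant end of the path at B3LYP-D3(BJ)/def2-SVP in the gas phase came out 18.6 kcal/mol too high.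

Then the question of sequence. I look at where each of the two bonds to H8 crosses its midpoint. For the breaking one, C8-H8 is half changed at 45% of the stretch of the path in which the bonds change. For the forming one, C7-H8 is half changed at 51% of that stretch. On the sequence: the blind forecast that C8-H8 would change before C7-H8 along the path has the numbers leaning in its favour: they put C8-H8 ahead, though not by enough on every measure for a firm call.

What of the number of stages? On the shape of the path: the forecast that the path would run in one stage holds: the path runs in one stage.

Finally I go to the product end. I look at H8 once it sits on C7, and at what remains of its tie to C8. There, 96% into the stretch of the path in which the bonds change, the electronic energy at B3LYP-D3(BJ)/def2-SVP in the gas phase stands at 23.3 kcal/mol above the minimum at the reactant end of the path; C7-H8 is 1.14 Å long (bond order 0.83), C8-H8 is 1.98 Å long (0.03).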